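`C=C[N:3]=[N+:4]=[N-:6].CC(C)(C)O[C:1](C)=[CH2:5]`

The ring to keep an eye on is the one the reacting atoms make at the saddle point, five atoms in all: N3, N4 and N6 of the azide, C1 and C5 of the alkene. The reaction as drawn is `C=C[N:3]=[N+:4]=[N-:6].CC(C)(C)O[C:1](C)=[CH2:5]>>C=C[N:3]1[N:4]=[N:6][C@:1](C)(OC(C)(C)C)[CH2:5]1`. Reading the drawing the way I read any scheme, N3 carries the vinyl group, N4 is the middle of the azide chain and N6 is its free end. On the alkene, C1 carries a methyl group and the tert-butoxy group, and C5 is the bare methylene end. Two bonds form: N3-C5 and N6-C1. N3-N4 drops to a single bond. C5-C1 drops to a single bond. The vinyl group keeps its double bond on both sides of the drawing. The step drawn here, read from left to right, is a 1,3-dipolar cycloaddition of an azide to an alkene.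

When I plan around a barrier, I want to know which level stands behind it. The saddle point and the minima on both sides were optimised at B3LYP-D3(BJ)/def2-SVP, and each of the other levels here is a single point on those geometries. So two things are open. How high is the climb to the saddle point, and how much does the figure differ from one level to the next? And what energy belongs to the whole step? Here the level is B3LYP-D3(BJ)/def2-SVP in the gas phase, energies are told in electronic energy and a barrier is measured from the separated molecules, save where something else is named.

Take the shifts ahead of the barriers themselves. The first change is to the basis set alone. From B3LYP-D3(BJ)/def2-SVP to B3LYP-D3(BJ)/def2-TZVP//B3LYP-D3(BJ)/def2-SVP the barrier, counted from the separated molecules, rises by 4.1 kcal/mol; both barriers are in electronic energy in the gas phase. The next change brings a different functional and a different basis set. From B3LYP-D3(BJ)/def2-SVP to M06-2X/6-31G(d)//B3LYP-D3(BJ)/def2-SVP the barrier, counted from the separated molecules, rises by 4.0 kcal/mol; both barriers are in electronic energy in the gas phase. The last change again replaces both. From B3LYP-D3(BJ)/def2-SVP to ωB97M-V/def2-TZVP//B3LYP-D3(BJ)/def2-SVP the barrier, counted from the separated molecules, rises by 7.3 kcal/mol; both barriers are in electronic energy in the gas phase.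

Now the barriers, in that order of levels, starting from the level of the geometry. For the azide and the alkene to reach the saddle point, the calculation puts in place an 18.5 kcal/mol barrier at B3LYP-D3(BJ)/def2-SVP in the gas phase, in electronic energy, above the separated molecules. With the basis set changed, the same pair faces a 22.6 kcal/mol barrier at B3LYP-D3(BJ)/def2-TZVP//B3LYP-D3(BJ)/def2-SVP in the gas phase, in electronic energy, above the separated molecules. Next in the order stands a 22.5 kcal/mol barrier at M06-2X/6-31G(d)//B3LYP-D3(BJ)/def2-SVP in the gas phase, in electronic energy, above the separated molecules. The list closes with a 25.8 kcal/mol barrier at ωB97M-V/def2-TZVP//B3LYP-D3(BJ)/def2-SVP in the gas phase, in electronic energy, above the separated molecules.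

Now the whole step, from the two starting materials to the product `C=CN1C[C@@](C)(OC(C)(C)C)N=N1`. Here only the two ends of the path count. The level of the geometry assigns the step a -29.1 kcal/mol reaction energy at B3LYP-D3(BJ)/def2-SVP in the gas phase, in electronic energy, between the separate, relaxed molecules of the two sides. The change of basis set brings a -22.0 kcal/mol reaction energy at B3LYP-D3(BJ)/def2-TZVP//B3LYP-D3(BJ)/def2-SVP in the gas phase, in electronic energy, between the separate, relaxed molecules of the two sides. Next in the order stands a -35.7 kcal/mol reaction energy at M06-2X/6-31G(d)//B3LYP-D3(BJ)/def2-SVP in the gas phase, in electronic energy, between the separate, relaxed molecules of the two sides. The list closes with a -31.3 kcal/mol reaction energy at ωB97M-V/def2-TZVP//B3LYP-D3(BJ)/def2-SVP in the gas phase, in electronic energy, between the separate, relaxed molecules of the two sides.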